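The nitrone `C=C/[CH:4]=[N+:7](/C)[O-:2]` and the alkyne `CN(C)C(=O)C[C:1]#[CH:3]` can join in two orientations, and both orientations start from the same pair of separated molecules. Each orientation forms two new bonds, one at C4 of the nitrone and one at its oxygen, O2. The two ends of the triple bond C1-C3 receive them. C1 carries the side chain, a methylene group attached to the dimethylamide group, and C3 carries a hydrogen.

In the substituted carbon at carbon path, drawn as `C=C/[CH:4]=[N+:7](/C)[O-:2].CN(C)C(=O)C[C:1]#[CH:3]>>C=C[C@H:4]1[N:7](C)[O:2][CH:3]=[C:1]1CC(=O)N(C)C`, C4-C1 forms and O2-C3 forms. The carbon bearing the side chain is then bonded to C4, and the carbon bearing the hydrogen stands between C1 and the ring oxygen.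

In the substituted carbon at oxygen path, drawn as `C=C/[CH:4]=[N+:7](/C)[O-:2].CN(C)C(=O)C[C:1]#[CH:3]>>C=C[C@H:4]1[N:7](C)[O:2][C:1](CC(=O)N(C)C)=[CH:3]1`, the alkyne meets the nitrone the other way round: C4-C3 forms and O2-C1 forms. Here the carbon bearing the side chain is bonded to the ring oxygen, and the carbon bearing the hydrogen is bonded to C4.

Both products contain a five-membered ring of C4, N7, O2 and the two alkyne carbons, with the vinyl group on C4 and the methyl group on N7. In both, C4-N7 drops to a single bond and the triple bond C1-C3 drops to a double bond. What differs is which alkyne carbon meets which end of the nitrone.

Two questions stand open. Which orientation has the lower barrier, and what can be said about the two transition states that separate them?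

For the progress of the bonds, bond orders are Wiberg bond orders in the IAO basis, at B3LYP-D3(BJ)/def2-SVP. On each path, the reacting atoms form a ring of five atoms at the transition state. How long are the two new bonds at that point, and how far have they come?

With the side-chain carbon facing C4, the optimised structure has lengths of 2.23 Å for C4-C1 and 1.98 Å for O2-C3 at the transition state of the substituted carbon at carbon path. C4-C1 stands at 33% of its change in bond order, and O2-C3 stands at 36% of its change in bond order.

With the alkyne turned round, the calculation finds lengths of 2.18 Å for C4-C3 and 2.09 Å for O2-C1 at the transition state of the substituted carbon at oxygen path. C4-C3 stands at 35% of its change in bond order, and O2-C1 stands at 30% of its change in bond order.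

How high does each path reach from the shared starting point? In what follows, the setting, unless another is named: electronic energy, ωB97M-V/def2-TZVP//B3LYP-D3(BJ)/def2-SVP, the gas phase, with a barrier measured from the separated molecules. Set side by side, from the substituted carbon at oxygen path to the substituted carbon at carbon path the barrier in electronic energy above the separated molecules at ωB97M-V/def2-TZVP//B3LYP-D3(BJ)/def2-SVP in the gas phase goes down by 1.3 kcal/mol, from 13.0 kcal/mol to 11.7 kcal/mol. The substituted carbon at carbon path is favoured over the substituted carbon at oxygen path, of the paths computed.

What can be said of the two transition states themselves? Where do they stand between the starting molecules and the products? The transition state is early in both paths. And how do the two new bonds of the substituted carbon at carbon path stand against each other? O2-C3 and C4-C1 are about equally far along at the transition state of the substituted carbon at carbon path.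

The two ring products have energies of their own. The reaction energy in electronic energy between the separate, relaxed molecules of the two sides at ωB97M-V/def2-TZVP//B3LYP-D3(BJ)/def2-SVP in the gas phase on the substituted carbon at carbon path, -45.7 kcal/mol, is higher than that on the substituted carbon at oxygen path, -47.6 kcal/mol. For the level used to optimise the structures, the barrier in electronic energy above the separated molecules at B3LYP-D3(BJ)/def2-SVP in the gas phase on the substituted carbon at carbon path, 7.1 kcal/mol, is lower than that on the substituted carbon at oxygen path, 8.8 kcal/mol.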